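Look at what the forecaster had in front of it: the two structures, the bonds that change, the level, the medium and what it was asked. It had no number from the calculation, and you have none yet either. Here is the reaction you are going to picture: `CC(=O)[CH:6]=[N+:8]=[N-:1].CC(=O)OC[C:4]#[C:9]C>>CC(=O)OC[C:4]1=[C:9](C)[C@@H:6](C(C)=O)[N:8]=[N:1]1`.

As drawn, from left to right, this step is a 1,3-dipolar cycloaddition of a diazo compound to an alkyne.

Partner A is `CC(=O)[CH:6]=[N+:8]=[N-:1]`, which bears N1, C6 and N8, and partner B is `C[C:9]#[C:4]COC(C)=O`, which bears C4 and C9.

Follow the labels. C6 carries the acetyl group, and N1 is the far end of the diazo unit. C4 carries the acetoxymethyl group, and C9 carries the methyl group. C6 bonds to C9 and N1 bonds to C4, so a ring of five atoms closes through C4, C9, C6, N8 and N1. In the product C6-N8 is drawn single, while C9-C4 and N8-N1 are drawn double.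

What can you reason from that drawing alone? The forecaster reasoned that the acetyl group on C6 would pull electron density out of the dipole. It thought the alkyne would serve as the mildly electron-rich partner. The forecaster argued that both substituents on the alkyne must bend back as the ring closes. It expected that bending to add to the cost of the climb. The forecaster reasoned from that cost to a figure for the barrier.

And the two new bonds? The forecaster thought C6 would be the softer, more carbon-like end of the dipole. It expected C6-C9 to be clearly shorter than N1-C4 at the transition state.

How would the transition state look? The forecaster reasoned that forming two new sigma bonds would release a great deal of energy. It concluded that the transition state would be early, with both forming bonds still long.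

Now open the calculation. How high is the climb? Energies are given in enthalpy at ωB97M-V/def2-TZVP//B3LYP-D3(BJ)/def2-SVP in the gas phase and a barrier is counted from the separated molecules, unless something else is named. Between the two sides of the step the calculation has a -48.4 kcal/mol reaction energy at ωB97M-V/def2-TZVP//B3LYP-D3(BJ)/def2-SVP in the gas phase, in enthalpy, between the separate, relaxed molecules of the two sides. For the barrier itself, on the geometries optimised at B3LYP-D3(BJ)/def2-SVP, the saddle point's and those of the minima on both sides, the barrier in enthalpy above the separated molecules in the gas phase comes to 13.6 kcal/mol at B3LYP-D3(BJ)/def2-SVP, 12.4 kcal/mol at B3LYP-D3(BJ)/6-31G(d), 20.8 kcal/mol at M06-2X/def2-TZVP, 16.8 kcal/mol at PBE0-D3(BJ)/def2-TZVP and 18.3 kcal/mol at ωB97M-V/def2-TZVP. The blind forecast of 23.0 kcal/mol for the barrier in enthalpy above the separated molecules at ωB97M-V/def2-TZVP//B3LYP-D3(BJ)/def2-SVP in the gas phase was 4.7 kcal/mol too high.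

What does each partner pay to reach the shape of the saddle point? The electronic distortion energy of partner A at B3LYP-D3(BJ)/def2-SVP in the gas phase, 21.6 kcal/mol, is larger than that of partner B, 12.9 kcal/mol. Once distorted, the two partners meet with an electronic interaction energy of -21.4 kcal/mol between the two distorted partners at the transition state at B3LYP-D3(BJ)/def2-SVP in the gas phase.

What of a continuum medium around them? In the calculation, the barrier, counted from the separated molecules, rises by 2.8 kcal/mol on the way from the gas phase into the SMD (solvation model based on density) continuum model of toluene, at B3LYP-D3(BJ)/def2-SVP, in electronic energy. Alongside that, the barrier, counted from the separated molecules, rises by 4.3 kcal/mol on the way from the gas phase into the SMD (solvation model based on density) continuum model of acetonitrile, at B3LYP-D3(BJ)/def2-SVP, in electronic energy.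

Now go to the geometry of the saddle point. The optimised structure has a C6-C9 distance of 2.27 Å at the transition state. The forecast of 2.25 Å for C6-C9 was 0.02 Å too short, which counts as a hit. The second new bond comes with an N1-C4 distance of 2.20 Å. The forecast of 2.50 Å for N1-C4 was 0.30 Å too long. The guess that C6-C9 would be clearly shorter than N1-C4 does not hold: N1-C4 is the shorter of the two. For scale, the finished ring has a C6-C9 distance of 1.50 Å at the product end of the path and an N1-C4 distance of 1.42 Å.

How far along is that structure? Charges are IAO charges and bond orders are Wiberg bond orders in the IAO basis, at B3LYP-D3(BJ)/def2-SVP. The two new bonds stand at C6-C9 with a bond order of 0.29 at the transition state and N1-C4 with a bond order of 0.30. Around the ring you find C6-N8 with a bond order of 1.26, C9-C4 with a bond order of 2.44 and N8-N1 with a bond order of 2.27. Along the path the bonds change in one stage. C6-C9 has made 29% of its change in bond order at the transition state, and N1-C4 has made 27% of its change in bond order. On average the two forming bonds stand at 28% of their change in bond order. The blind forecast that the transition state would be early holds: the transition state is early.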